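The bond made and the bond broken stand at the centre of this case, and the drawing carries both: `[Pd+:3](<-[OH:4][B-:1]1(OCCO1)[c:2]1ccc(cc1)F)(<-[P:5](C(C)(C)C)(C(C)(C)C)C(C)(C)C)[c:6]1ccc2CC[C@H](c3c4c(c(c(OC)cc4)OC)ncn3)c2c1>>[Pd:3](<-[OH:4][B:1]1OCCO1)([c:6]1cc2[C@@H](c3ncnc4c3ccc(c4OC)OC)CCc2cc1)(<-[P:5](C(C)(C)C)(C(C)(C)C)C(C)(C)C)[c:2]1ccc(F)cc1`. Pd3-C2 forms and C2-B1 breaks. The step is the transmetalation of an aryl boronate to palladium. Pd3 carries tri-tert-butylphosphine through P5. Both energies and geometries stem from a neural network potential, OrbMol v2.

Around Pd3 the drawing also shows the hydroxy oxygen O4, which gives both electrons to the metal, and the aryl carbon C6. That carbon belongs to the benzene ring of an indane, whose saturated ring bears a dimethoxyquinazoline group at its stereocentre. Boron B1 holds O4, the fluorophenyl carbon C2 and both oxygens of an ethylene glycol ring. O4 thus links Pd3 and B1 at both ends of the step. The fluorophenyl group is the one that moves, from B1 to Pd3, while the indane aryl group stays on the metal. Pd3 carries a formal positive charge at the start and B1 a formal negative charge, and both charges are gone at the end. The potential aims to copy ωB97M-V with def2-TZVPD.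

How far does C2 already reach toward Pd3 before the transfer? How do the atoms around Pd3 sit at the summit? What does the passage cost in energy?

At the start C2 is bound to B1 and already reaches the fourth site on Pd3. C2-B1 is 1.64 Å in the starting form and 2.00 Å at the top of the barrier. Pd3-C2 moves from 2.34 Å through 2.14 Å at the top of the barrier to 2.03 Å. The angle Pd3-C2-B1 is 84° in the starting form and 76° at the top of the barrier. At the top of the barrier the four atoms on Pd3 pair off, C2 across from P5 and O4 across from C6. Pd3-O4 goes from 2.17 Å in the starting form to 2.22 Å at the top of the barrier. On the boron side of the bridge, B1-O4 goes from 1.55 Å in the starting form to 1.46 Å at the top of the barrier and to 1.39 Å in the final form. Pd3-C6 keeps the value 1.97 Å from start to end.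

The energies complete the account. Gas-phase electronic energy is meant, counted from the starting minimum. The path passes over a saddle point 10.1 kcal/mol above the start. The path started from one initial conformer. The second minimum sits 1.1 kcal/mol below the first. Counted from the end, the same summit gives a barrier of 11.2 kcal/mol for the way back. Just this one step of the cycle was computed.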